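`C=[C:2]([NH:4]N)[CH:5](N)[C:6]#N`

Look at the ring of four reacting atoms that this step has at its saddle point, C2, N4, C6 and C5, and keep it in view as you read the reaction: `C=[C:2]([NH:4]N)[CH:5](N)[C:6]#N>>C=[C:2]=[CH:5]N.N#[C:6][NH:4]N`. The bonds that change in this step: a carbon-nitrogen bond forms, a carbon-carbon bond breaks, a carbon-nitrogen bond breaks and a carbon-carbon single bond becomes a double bond; the members of its class, steps that start from one molecule, drawn from two public data sets and recomputed here, share this pattern. The sorting looks at the changing bonds and at which of them share an atom, at nothing beyond in the molecule; the members hold up to 10 non-hydrogen atoms.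

What is the reactant? You have one open chain, `C=[C:2]([NH:4]N)[CH:5](N)[C:6]#N`, with no ring as drawn. Its C2 carries a terminal methylene group through a double bond, and its other two neighbours are N4 and C5. N4 belongs to a hydrazine unit: it bears one hydrogen and an amino nitrogen. C5 is a saturated carbon with one hydrogen, an amino group and a cyano group, and C6 is the carbon of that cyano group. Which bonds does the step touch? You can read all four off the labels. C5-C6 breaks, and the cyano group is lost from C5. N4-C2 breaks, and the hydrazine unit is lost from C2. N4-C6 forms, a new bond between the nitrogen and the cyano carbon. C5-C2 rises to a double bond. What do you have at the end? Two molecules. One is `C=[C:2]=[CH:5]N`, an allene: C2 now bears two double bonds, and C5 bears a double bond and the amino group. The other is `N#[C:6][NH:4]N`, where N4 now bears the cyano group.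

Both barriers count from the minimum at the reactant end of the path, at B3LYP-D3(BJ)/def2-SVP, with geometries and harmonic frequencies of that level, as an ideal gas at 298.15 K and 1 atm; in this class one molecule passes through the saddle point. To the electronic barrier are added the changes in zero-point energy and thermal enthalpy and the entropy term, which is minus the temperature times the change in entropy. The electronic barrier of this step, 84.4 kcal/mol, becomes 81.6 kcal/mol in free energy: the correction amounts to -2.8 kcal/mol. Among 387 steps of this class the correction runs from -3.4 kcal/mol to -0.8 kcal/mol in four cases of five, with -1.9 kcal/mol as its median; the step told here lies inside that range. The rule to carry over: electronic barrier less 1.9 kcal/mol gives the barrier in free energy, within 1.5 kcal/mol for at least four in five counted steps. Here: 84.4 kcal/mol less 1.9 kcal/mol leaves 82.5 kcal/mol, against 81.6 kcal/mol computed: 0.9 kcal/mol apart, inside the margin.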